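How much of this transition state can you work out from the structures alone, before any calculation?

Let us start with what the forecaster could see, and what it could not. It had the structures, the bonds that change, the level and the medium, and it saw no number of the calculation. Here is the step as drawn: `[CH:6]#[N+:9][O-:2].COC(=O)C1=CC(=O)[CH:5]=[CH:3]C1=O>>COC(=O)C1=CC(=O)[C@@H:5]2[O:2][N:9]=[CH:6][C@@H:3]2C1=O`. As drawn, from left to right, this step is a 1,3-dipolar cycloaddition of a nitrile oxide to an alkene. Partner A is `[CH:6]#[N+:9][O-:2]`, which bears O2, C6 and N9, and partner B is `COC(=O)C1=CC(=O)[CH:5]=[CH:3]C1=O`, which bears C3 and C5.

Read the drawing with me. Partner B is a six-membered ring with two ring carbonyl groups, and an ester group stands on its other ring double bond. C3 and C5 are the carbons of the double bond that reacts, and each is joined to a ring carbonyl carbon. Two bonds form, C6-C3 and O2-C5, while C3-C5 drops to a single bond and C6-N9 drops from a triple to a double bond. The new ring holds C3, C5, O2, N9 and C6, five atoms in all.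

Now follow the forecaster's reasoning. The forecaster judged partner B to be strongly electron-poor. It reasoned that partner A would be a small dipole, and it mistook the carbon for the nucleophilic end, which in a nitrile oxide is the oxygen. On that premise, the forecaster expected donation from partner A into the empty orbital of the reacting double bond, concentrated at the carbon-carbon contact. It concluded that C6-C3 would be short at the transition state and that O2-C5 would stay clearly longer. The forecaster reasoned that so activated an alkene and a dipole of little distortion cost should give a low barrier. It expected a strongly exothermic step, and it reasoned that the transition state should therefore resemble the reactants. The forecaster concluded that the transition state would be early.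

Now let us open the calculation. The path has a single stage, and the saddle point on it has a single imaginary frequency of 412i cm-1. Take the carbon-carbon contact, where the optimised structure has C6-C3 measuring 2.13 Å at the transition state. The forecast of 2.15 Å for C6-C3 proved 0.02 Å too long, which counts as a hit. The same structure shows O2-C5 measuring 2.34 Å. The forecast of 2.45 Å for O2-C5 proved 0.11 Å too long, which counts as a hit. For comparison, the new ring has C6-C3 measuring 1.52 Å at the product end of the path and O2-C5 measuring 1.46 Å.

Lengths alone give only part of the look of the saddle point, so we turn to bond orders and charges. For these, bond orders are Wiberg bond orders in the IAO basis and charges are IAO charges, at B3LYP-D3(BJ)/def2-SVP. The calculation finds C6-C3 with a bond order of 0.33 at the transition state and O2-C5 with a bond order of 0.21. Around the ring stand C6-N9 with a bond order of 2.13, C3-C5 with a bond order of 1.52 and N9-O2 with a bond order of 1.45. C6-C3 stands at 34% of its change in bond order, and O2-C5 stands at 24% of its change in bond order. The two forming bonds have made 29% of their change in bond order on average. Of the stretching of the two forming bonds in the imaginary mode, C6-C3 makes up 76%. The saddle point has a synchronicity of 0.82 at the transition state. The blind forecast that the transition state would be early holds: the saddle point is early.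

That leaves the energies, so let us go through them in turn. Throughout, energies are given in electronic energy with zero-point energy at ωB97M-V/def2-TZVP//B3LYP-D3(BJ)/def2-SVP in the gas phase and a barrier is counted from the separated molecules, unless something else is named. For the step as a whole there is a reaction energy that comes to -36.9 kcal/mol in electronic energy with zero-point energy between the separate, relaxed molecules of the two sides at ωB97M-V/def2-TZVP//B3LYP-D3(BJ)/def2-SVP in the gas phase. The barrier, counted from the separated molecules, moves by 0.5 kcal/mol on the way from the gas phase into the SMD (solvation model based on density) continuum model of acetonitrile, at B3LYP-D3(BJ)/def2-SVP, in electronic energy: the two values count as about the same. On the geometries optimised at B3LYP-D3(BJ)/def2-SVP, the saddle point's and those of the minima on both sides, the barrier in electronic energy with zero-point energy above the separated molecules in the gas phase comes to 7.3 kcal/mol at B3LYP-D3(BJ)/def2-SVP, 9.7 kcal/mol at B3LYP-D3(BJ)/def2-TZVP, 10.8 kcal/mol at M06-2X/6-31G(d), 14.5 kcal/mol at M06-2X/def2-TZVP and 11.6 kcal/mol at ωB97M-V/def2-TZVP. The blind forecast of 9.0 kcal/mol for the barrier in electronic energy with zero-point energy above the separated molecules at ωB97M-V/def2-TZVP//B3LYP-D3(BJ)/def2-SVP in the gas phase proved 2.6 kcal/mol too low.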